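How far along its path does the saddle point of this step lie, and where does that place it among the steps of its class?

At the reactant end of the path, before any bond has started to change, there are two molecules. The step as drawn runs `[CH:2]#[N+:3][CH2-:1].FC(F)(F)[C:5]#[N:8]>>FC(F)(F)[C:5]1=[N:8][CH2:1][N:3]=[CH:2]1`. The step drawn here, read from left to right, is a 1,3-dipolar cycloaddition of a nitrile ylide to a nitrile.

The nitrile ylide is `[CH:2]#[N+:3][CH2-:1]`, a chain of three heavy atoms. At one end stands C2, which carries one hydrogen and is drawn with a triple bond to N3. N3 stands in the middle, bears the formal positive charge and has C1 as its other neighbour. C1 is a methylene end: it carries two hydrogens and the formal negative charge. Apart from these hydrogens the ylide bears no group.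

The nitrile is `FC(F)(F)[C:5]#[N:8]`. Its carbon C5 is joined by a triple bond to N8 and bears the trifluoromethyl group, whose carbon holds three fluorine atoms. N8 is the terminal atom of the nitrile and bears no substituent. The trifluoromethyl group is thus the one substituent in the whole system, and it stands directly on a reacting atom.

The product `FC(F)(F)[C:5]1=[N:8][CH2:1][N:3]=[CH:2]1` is a five-membered ring of three carbons and two nitrogens. Two bonds form on the way to it. C2-C5 is the new bond between the hydrogen-bearing end of the ylide and the nitrile carbon. C1-N8 is the new bond between the methylene end and the nitrile nitrogen. Each of these four atoms keeps the neighbours it started with and takes on one new neighbour. C5-N8, a triple bond as drawn in the nitrile, stands as a double bond in the product, and so does C2-N3, a triple bond as drawn in the ylide. N3-C1 is drawn as a single bond at both ends of the step. In the product the trifluoromethyl group stands on C5, which lies between C2 and N8 in the ring. C1 is there a methylene group between N3 and N8, and the formal charges of the ylide are gone.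

How far a bond has come means the share that it has made of its change in Wiberg bond order between the path's two ends; energies are electronic, at B3LYP-D3(BJ)/def2-SVP, in the gas phase, counted from the complex of the two partners. 2.6 kcal/mol up to the saddle point, -64.3 kcal/mol from end to end of the path. The saddle point in numbers: C2-C5 2.19 Å (bond order 0.28) and C1-N8 2.62 Å (bond order 0.16). There the two forming bonds have come 18% of their way on the mean; in its class, 32 steps computed alike, the median is 23% and eight of ten lie between 18% and 24%: this step lies at the lower edge of that span, within a point of its end. Of these steps the half with a reaction energy of -57.0 kcal/mol or under has its saddle points at a median of 22%, the other half at 24%: in this class the bonds have come less far at the saddle points of the more downhill steps; this step is of the more downhill half. From class to class: of the 154 classes computed alike, the third whose median reaction energies are the most downhill (-108.0 kcal/mol to -35.0 kcal/mol) has its classes' saddle points at a median of 26%, the middle third 39%, the third at the uphill end (-10.0 kcal/mol to +38.3 kcal/mol) 51%; this step's class, at -57.0 kcal/mol, is of the first third; for related steps textbooks know this direction, the more downhill the earlier the saddle point, as the Hammond postulate. A next step of this step's class has 5 points to allow for around the class's median: eight of ten or more of its steps keep within that; less far the more downhill that next step is.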